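Bonds to make and break, reading off `CC[C:8]#[N+:2][CH2-:5].COc1ccc([C:4]#[CH:7])cc1>>CC[C:8]1=[N:2][CH2:5][C:4](c2ccc(OC)cc2)=[CH:7]1`: the two to make are C8-C7 and C5-C4.

As drawn, from left to right, this step is a 1,3-dipolar cycloaddition of a nitrile ylide to an alkyne.

Left side, molecule one: the nitrile ylide is a chain of three heavy atoms, C8, N2 and C5, with a triple bond between C8 and N2. Formal charges are drawn on it, plus on N2 and minus on C5. C8 carries an ethyl group, and C5 is a methylene end with two hydrogens. Left side, molecule two: a terminal alkyne, where C7 carries one hydrogen and C4 carries a para-methoxyphenyl group.

Right side: one neutral molecule with no formal charges drawn. Its new ring is five-membered, made of one nitrogen and four carbons.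

C8-C7 is a new bond, joining the ethyl-bearing carbon of the ylide to the hydrogen-bearing carbon of the alkyne. C5-C4 is the other new bond, joining the methylene end to the aryl-bearing carbon. So the drawing pairs the ends one specific way, and the aryl-bearing carbon C4 stands directly bonded to the methylene carbon C5.

Gone: no pair of atoms loses its connection outright. What goes is one bond of each triple bond. C7-C4 is a triple bond in the alkyne and a double bond in the product. The carbon-nitrogen triple bond of the ylide likewise appears as a double bond in the product, and N2 and C5 carry no formal charge there.

The geometries, the harmonic frequencies and the energies all come from one level, B3LYP-D3(BJ)/def2-SVP in the gas phase; the class is one in which two molecules become one; for both reaction energies the reactant side's energy is taken off the product side's: a difference between the separate, relaxed molecules of the two sides. This step's reaction energy is -94.4 kcal/mol in electronic energy and -88.8 kcal/mol with zero-point energy: a correction of +5.6 kcal/mol. Every vibration keeps some energy even at absolute zero, its zero-point energy; one molecule made from two has more vibrations than the two had together. Over 22,029 computed steps of every class in which two molecules become one (up to 28 non-hydrogen atoms), the corrections centre on a median of +4.5 kcal/mol, with four in five between +3.4 kcal/mol and +5.6 kcal/mol; a step of an unknown class can go by this: add 4.5 kcal/mol to its electronic reaction energy, give or take 1.1 kcal/mol. That margin comes from the classes counted, most of them cycloadditions, and holds less often outside them. Narrowed to this class (296 counted steps) the median correction is +5.7 kcal/mol and four in five fall between +5.4 kcal/mol and +6.4 kcal/mol; this step's own correction lies inside that range. The reaction energy with zero-point energy of a further step of this class is estimated by its electronic reaction energy plus 5.7 kcal/mol, the margin being 0.7 kcal/mol, as far as that range reaches from the median; a margin here is on the correction alone, not on the reaction energy's own accuracy. Here the rule by the count of molecules yields -89.9 kcal/mol and the calculation -88.8 kcal/mol: a gap of 1.1 kcal/mol, inside that rule's margin of 1.1 kcal/mol. By the class's rule the estimate is -94.4 kcal/mol plus 5.7 kcal/mol, or -88.7 kcal/mol: a gap of 0.1 kcal/mol to the computed -88.8 kcal/mol, inside that rule's margin of 0.7 kcal/mol; of the two the class's rule lands nearer.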